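Notes to self on the ring closure `C[C:9]1=[N:7][N:4]=[C:5](N)C1>>C[C:9]12C[C:5]1(N)[N:4]=[N:7]2`.

The forecaster thought first of an electrocyclic closure of a diene-like chain. That chain runs C5, N4, N7, C9 inside the five-membered ring of `C[C:9]1=[N:7][N:4]=[C:5](N)C1`, with a methylene carbon bridging C5 and C9. Read off the drawings: C5-C9 forms. C5-N4 drops to a single bond, C9-N7 drops to a single bond, and N4-N7 rises to a double bond. The product `C[C:9]12C[C:5]1(N)[N:4]=[N:7]2` has a three-membered ring fused to a four-membered ring. C5 carries the amino group and C9 the methyl group.

The forecaster reasoned that the fused small rings would cost a great deal of energy. It reasoned that the closure would also give up the conjugation of the two carbon-nitrogen double bonds. The forecaster argued that the carbon-nitrogen double bonds would be the stronger ones to trade away. The product was therefore expected to lie well above the reactant. The forecaster judged that the amino and methyl groups would support the unsaturated carbons of the reactant and would give no help once those carbons become ring-fusion centres. From an energy-rich product the forecaster inferred that the transition state should look like that product, and that the new carbon-carbon contact should already be short there. The barrier was expected to exceed that of an ordinary closure of an open diene.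

Now the calculation, geometry before energy. As for the shape of the route, the path has a single stage. The optimised saddle point has C5-C9 at 1.79 Å at the transition state, and the same bond ends as C5-C9 at 1.51 Å at the product end of the path. On that distance: the blind forecast of 2.05 Å for C5-C9 at the transition state is 0.26 Å longer than the calculated value.

Next question: how far have the four bonds come at the saddle point? A convention to fix before reading them: the bond orders are of Wiberg's kind, in the IAO basis and the charges are IAO charges, at B3LYP-D3(BJ)/def2-SVP. The new bond shows a bond order of 0.50 for C5-C9 at the transition state, and C5-C9 has made 53% of its change in bond order. Around the chain I note a bond order of 0.97 for C5-N4, a bond order of 1.67 for N4-N7 and a bond order of 1.18 for C9-N7. For the charges on the two carbons that join, C5 carries 0.24 e on C5 at the reactant end of the path and 0.29 e on C5 at the transition state. C9 carries 0.13 e on C9 at the reactant end of the path and -0.06 e on C9 at the transition state. Where this places the saddle point along the path: the blind forecast that the transition state would be late does not hold: the transition state is central.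

Last, the energies. Convention for these notes: unless something else is named, an energy here is an electronic energy at ωB97M-V/def2-TZVP on geometries from B3LYP-D3(BJ)/def2-SVP in the gas phase, and a barrier is counted from the minimum at the reactant end of the path. Between the two ends the calculation finds a 59.6 kcal/mol reaction energy in electronic energy between the minima at the two ends of the path at ωB97M-V/def2-TZVP//B3LYP-D3(BJ)/def2-SVP in the gas phase. For the climb across the three functionals, with the saddle point and the minima on both sides kept as optimised at B3LYP-D3(BJ)/def2-SVP, the barrier in electronic energy above the minimum at the reactant end of the path in the gas phase comes to 78.7 kcal/mol at B3LYP-D3(BJ)/def2-SVP, 78.4 kcal/mol at M06-2X/def2-TZVP and 78.1 kcal/mol at ωB97M-V/def2-TZVP. The blind forecast of 44.0 kcal/mol for the barrier in electronic energy above the minimum at the reactant end of the path at ωB97M-V/def2-TZVP//B3LYP-D3(BJ)/def2-SVP in the gas phase lies 34.1 kcal/mol under the calculated value.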